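The propyl member: `CCC[C@@:8]1(C)[CH2:3][C:4](=O)[O:1]1>>CCC[C:8](C)=[CH2:3].O=[C:4]=[O:1]`. The 3-chlorophenyl member: `C[C@@:8]1(c2cccc(Cl)c2)[CH2:3][C:4](=O)[O:1]1>>C[C:8](c1cccc(Cl)c1)=[CH2:3].O=[C:4]=[O:1]`. As drawn, from left to right, either reaction is a loss of carbon dioxide from a beta-lactone ([2+2] cycloreversion to an alkene).

Both reactions share one reacting core: a four-membered ring of one oxygen and three carbons, one of these carbons carrying an exocyclic carbonyl oxygen. In the labels of the drawing, the ring runs from O1 to C4, on to C3, on to C8 and back to O1. C4 is the carbonyl carbon, C3 is a methylene carbon, and C8 is a ring carbon with two substituents and no hydrogen, one of them a methyl group in both reactions. Two bonds break, C3-C4 and C8-O1, and none forms. C3-C8 rises to a double bond, and O1-C4 rises to a double bond. The one change lies in the second substituent on C8: the propyl member carries a straight three-carbon chain there, the 3-chlorophenyl member a benzene ring bonded through one ring carbon, with chlorine meta to that bond. This group stands directly on C8, one of the reacting atoms. Each reaction gives two products: carbon dioxide, made of C4, O1 and the carbonyl oxygen, and an alkene whose methylene end is C3 and whose other alkene carbon, C8, keeps the methyl group and the varied group.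

Either member's barrier starts from the reactant at its lowest located minimum; all barriers here are electronic energies in the gas phase; one set of geometries, from B3LYP-D3(BJ)/def2-SVP, serves both levels; two barriers that lie 1.0 kcal/mol or less apart count as too close to call. At B3LYP-D3(BJ)/def2-SVP one finds a barrier of 33.5 kcal/mol for the propyl member and of 31.5 kcal/mol for the 3-chlorophenyl member: the two lie 2.0 kcal/mol apart, and the 3-chlorophenyl member has the lower barrier. At B3LYP-D3(BJ)/def2-TZVP, the propyl member has a barrier of 29.9 kcal/mol and the 3-chlorophenyl member one of 28.0 kcal/mol; between the two lies a gap of 1.9 kcal/mol, the 3-chlorophenyl member being the lower. The barriers move by -3.6 kcal/mol for the propyl member and by -3.5 kcal/mol for the 3-chlorophenyl member between B3LYP-D3(BJ)/def2-SVP and B3LYP-D3(BJ)/def2-TZVP; the gap, the 3-chlorophenyl member's barrier less the propyl member's, goes from -2.0 kcal/mol to -1.9 kcal/mol: a move of 0.1 kcal/mol. Across 196 counted pairs of 106 reactions in this class, a gap moves by 0.5 kcal/mol in the median where a barrier moves by 3.4 kcal/mol (sizes alone), and by 1.0 kcal/mol or less in eight pairs of ten; 151 of the pairs have a gap that is called at B3LYP-D3(BJ)/def2-SVP: at B3LYP-D3(BJ)/def2-TZVP the order is kept in 140 of these, turned round in none and too close to call in 11; the count holds this pair too. Turning to a further pair of the class, take the gap at B3LYP-D3(BJ)/def2-SVP as the estimate of the gap at B3LYP-D3(BJ)/def2-TZVP, usually to within 1.0 kcal/mol; a single barrier is another matter: its median move, 3.4 kcal/mol, is at least twice the gap's, 0.5 kcal/mol; how true either level is lies outside these numbers. This pair's gap moves by 0.1 kcal/mol, within the 1.0 kcal/mol that eight of ten keep; the pair's order holds: the 3-chlorophenyl member has the lower barrier at B3LYP-D3(BJ)/def2-SVP and at B3LYP-D3(BJ)/def2-TZVP.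

How often such an estimate holds was counted on some computed cases of the class; for further cases it may hold less often.

The barriers are better taken from ωB97M-V/def2-TZVP, which on the same geometries gives 38.0 kcal/mol for the propyl member and 38.2 kcal/mol for the 3-chlorophenyl member. By those values the two barriers are too close to rank.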